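`C/[C:4]([CH3:9])=[C:6](\c1ccncc1)[CH:8]=[O:7]`

C4 carries two methyl groups, and one of them is C9, with H9 among its hydrogens. C6, joined to C4 by a double bond, carries a pyridine ring and the aldehyde carbon C8, whose oxygen is O7. The pyridine ring is a six-membered ring with one nitrogen. Along the chain, C4, C6 and C8 lie between C9 and O7.

The reaction as drawn is `C/[C:4]([CH3:9])=[C:6](\c1ccncc1)[CH:8]=[O:7]>>C[C:4](=[CH2:9])/[C:6](c1ccncc1)=[CH:8]\[OH:7]`. As drawn, from left to right, this step is a [1,5] sigmatropic shift of hydrogen from a methyl group, cis to the carbonyl group, to the oxygen of an enone or enal, giving a dienol.

What must change? H9-C9 breaks and H9-O7 forms. C9-C4 rises to a double bond, C4-C6 drops to a single bond, C6-C8 rises to a double bond and C8-O7 drops to a single bond. On the right-hand side, C4 carries the methylene end C9 and the remaining methyl group, and O7 bears the former H9 as a hydroxyl group.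

What would one expect from these structures? One would expect a single event through one saddle point, so the path should run in one stage. The forecaster reasoned that H9 would have to reach across a stretched ring, and it guessed a barrier on that ground. The forecaster expected the step to be uphill because a strong carbonyl group would give way to an enol. The forecaster inferred that H9-C9 would change before H9-O7 in an uphill step. The forecaster judged that the saddle point would be central.

Now to the calculation. Here the level is B3LYP-D3(BJ)/def2-SVP in the gas phase, energies are told in electronic energy and a barrier is measured from the minimum at the reactant end of the path, save where something else is named. By bond order is meant the Wiberg bond order in the IAO basis, by charge the IAO charge.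

How many stages does the path have? The blind forecast that the path would run in one stage holds: the path runs in one stage.

Where does H9 stand between C9 and O7 on the climb? 8% into the stretch of the path in which the bonds change, the electronic energy at B3LYP-D3(BJ)/def2-SVP in the gas phase stands at 9.8 kcal/mol above the minimum at the reactant end of the path; H9-O7 is 1.79 Å long (bond order 0.06), H9-C9 is 1.10 Å long (0.86).

How high is the barrier? The climb comes out as a 28.3 kcal/mol barrier above the minimum at the reactant end of the path, in electronic energy at ωB97M-V/def2-TZVP//B3LYP-D3(BJ)/def2-SVP in the gas phase. The path's own energies give a 25.0 kcal/mol barrier above the minimum at the reactant end of the path, in electronic energy at B3LYP-D3(BJ)/def2-SVP in the gas phase. The blind forecast of 32.0 kcal/mol for the barrier in electronic energy above the minimum at the reactant end of the path at B3LYP-D3(BJ)/def2-SVP in the gas phase lies 7.0 kcal/mol over the calculated value.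

Where does the transition state lie? The transition state comes at 43% of the stretch of the path in which the bonds change. The blind forecast that the transition state would be central holds: at the transition state the two forming and breaking bonds stand, on average, at 53% of their change in bond order; under 40% counts as early and over 60% as late, so it is central; the per cent of the stretch measures something else, the place on the way.

Do H9-C9 and H9-O7 change together or one after the other? H9-C9 and H9-O7 are about equally far along at the transition state. H9-C9 has made half of its change by 41% of the stretch of the path in which the bonds change, and H9-O7 has made half of its change by 43% of that stretch. The blind forecast that H9-C9 would change before H9-O7 along the path stays open: the calculation does not settle it.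

And where does H9 stand, with respect to O7 and C9, much further on? 93% into the stretch of the path in which the bonds change, the electronic energy at B3LYP-D3(BJ)/def2-SVP in the gas phase stands at 12.4 kcal/mol above the minimum at the reactant end of the path; H9-O7 is 0.98 Å long (bond order 0.76), H9-C9 is 1.88 Å long (0.07). The point at 93% of that stretch is not the path's end: its energy stands 4.9 kcal/mol above the minimum at the product end of the path. The calculation gives a reaction energy that comes to 7.5 kcal/mol between the minima at the two ends of the path, in electronic energy at B3LYP-D3(BJ)/def2-SVP in the gas phase.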